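The forecaster's first thought went to the drawn step itself: `CC[S:2]C.Clc1ccc([C:8](=[O:7])[O:6][OH:9])cc1>>CC[S@:2](C)=[O:9].Clc1ccc([C:8]([OH:7])=[O:6])cc1`. The step drawn here, read from left to right, is an oxidation of a sulfide or thiophene at sulfur by a peracid. Partner A is `CC[S:2]C`, which bears S2, and partner B is `[O:7]=[C:8]([O:6][OH:9])c1ccc(Cl)cc1`, which bears H9, O6, O7, C8 and O9.

On the left, O9 carries H9 and is joined to O6, and O6 is joined to the carbonyl carbon C8, which also bears O7 as a double bond. On the right, O9 is bound to S2 alone, the former H9 stands on O7, and the acid group has formed. Two bonds form, S2-O9 and H9-O7, and two break, O9-H9 and O9-O6. C8-O7 drops to a single bond, and O6-C8 rises to a double bond.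

The forecaster reasoned that the sulfur lone pair should attack O9, the outer peroxide oxygen. The forecaster pictured the weak O9-O6 bond breaking in that same motion. The forecaster pictured H9 migrating to O7 so that the neutral acid would leave directly. The forecaster judged the sulfur to be a strongly nucleophilic center under the push of its two alkyl groups. The forecaster thought the para-chloro substituent should make the peracid a somewhat better electrophile. Oxidations of this kind were expected to be fast, and the forecaster inferred a barrier above the complex from that speed. The forecaster argued that a very nucleophilic sulfur and a very weak peroxide bond should bring the transition state before much bond reorganization. S2-O9 was expected to be still long there. H9 should stay mostly on O9, and H9-O7 should tighten as the transfer proceeded. The forecaster concluded that the transition state should be early.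

In the calculation, the saddle point of this step carries a single imaginary frequency of 304i cm-1. Of the stretching of the four forming and breaking bonds in the imaginary mode, S2-O9 makes up 53%, and of the stretching of the four forming and breaking bonds in the imaginary mode, O9-O6 makes up 45%.

How high does the step stand? What follows is free energy (harmonic, 1 atm) at ωB97M-V/def2-TZVP on geometries from B3LYP-D3(BJ)/def2-SVP in the gas phase wherever nothing else is named, with each barrier counted from the complex of the two partners. The calculation first offers a barrier of 2.5 kcal/mol in electronic energy above the separated molecules at B3LYP-D3(BJ)/def2-SVP in the gas phase. For the climb from the complex it gives a barrier of 18.3 kcal/mol in free energy (harmonic, 1 atm) above the complex of the two partners at ωB97M-V/def2-TZVP//B3LYP-D3(BJ)/def2-SVP in the gas phase. The blind forecast of 14.0 kcal/mol for the barrier in free energy (harmonic, 1 atm) above the complex of the two partners at ωB97M-V/def2-TZVP//B3LYP-D3(BJ)/def2-SVP in the gas phase was 4.3 kcal/mol too low. Across the whole step comes a reaction energy of -54.2 kcal/mol in free energy (harmonic, 1 atm) between the minima at the two ends of the path at ωB97M-V/def2-TZVP//B3LYP-D3(BJ)/def2-SVP in the gas phase.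

Now the geometry of the saddle point. The bond forming at sulfur stands at an S2-O9 distance of 2.20 Å at the transition state. The forecast of 2.05 Å for S2-O9 was 0.15 Å too short, which counts as a hit. The other end of the path has an S2-O9 distance of 1.53 Å at the product end of the path. The oxygen O7 meets the migrating hydrogen across an H9-O7 distance of 1.71 Å at the transition state. The forecast of 1.45 Å for H9-O7 was 0.26 Å too short. The path ends with an H9-O7 distance of 1.02 Å at the product end of the path. O9-H9 at the transition state, 1.00 Å, is shorter than H9-O7, 1.71 Å. The peroxide link runs from an O9-O6 distance of 1.42 Å at the reactant end of the path to an O9-O6 distance of 1.79 Å at the transition state.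

How far has charge moved by this point? Charges are IAO charges and bond orders are Wiberg bond orders in the IAO basis, at B3LYP-D3(BJ)/def2-SVP. Partner A has given up 0.41 e of charge at the transition state, and partner B has taken up 0.41 e of charge at the transition state. At the attacking atom the calculation pairs S2 with a charge of 0.12 e at the reactant end of the path with S2 with a charge of 0.38 e at the transition state. On the peroxide side stand O6 with a charge of -0.18 e at the reactant end of the path and O6 with a charge of -0.34 e at the transition state.

Which frontier orbitals face each other across the closest gap? The gap from the HOMO of partner A to the LUMO of partner B at B3LYP-D3(BJ)/def2-SVP, 3.8 eV, is smaller than the gap from the HOMO of partner B to the LUMO of partner A at B3LYP-D3(BJ)/def2-SVP, 8.6 eV.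

What does it cost to bring the two partners into their saddle-point shapes? The electronic distortion energy of partner B at B3LYP-D3(BJ)/def2-SVP in the gas phase, 22.7 kcal/mol, is larger than that of partner A, 0.6 kcal/mol. Against that cost stands an electronic interaction energy of -20.9 kcal/mol between the two distorted partners at the transition state at B3LYP-D3(BJ)/def2-SVP in the gas phase.

How far have the bonds come? Bond by bond, the saddle point carries an S2-O9 bond order of 0.42 at the transition state, an H9-O7 bond order of 0.12 and an O9-O6 bond order of 0.54. The bond order of O9-H9 at the transition state, 0.73, is larger than that of O9-O6, 0.54. S2-O9 has covered 34% of the way to its product bond order at the transition state, and O9-O6 has covered 45% of the way to its product bond order. H9-O7 has covered 18% of the way to its product bond order, and O9-H9 has covered 1% of the way to its product bond order. The four forming and breaking bonds have made 25% of their change in bond order on average. The blind forecast that the transition state would be early holds: this is an early transition state.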